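Look first at what stands on the atoms that will react. In the azide `C[N:5]=[N+:3]=[N-:7]` a methyl group sits on N5, N3 is the central nitrogen, and N7 at the other end carries no group at all. In the alkene `C1CC[C:1](=[CH2:2])C1` the double bond runs from C1 to C2. C1 is a member of a five-membered ring and bears two ring carbons, while C2 is a methylene end with two hydrogens.

Which atoms can meet? The azide offers its two end nitrogens to the two alkene carbons, and there are two ways to pair them. On the path called substituted carbon at substituted nitrogen, N5-C1 and N7-C2 form: `C[N:5]=[N+:3]=[N-:7].C1CC[C:1](=[CH2:2])C1>>C[N:5]1[N:3]=[N:7][CH2:2][C:1]12CCCC2`. On the path called substituted carbon at terminal nitrogen, N5-C2 and N7-C1 form: `C[N:5]=[N+:3]=[N-:7].C1CC[C:1](=[CH2:2])C1>>C[N:5]1[N:3]=[N:7][C:1]2(CCCC2)[CH2:2]1`. Either way two new bonds form, and C1-C2 and N5-N3 each drop to a single bond. Both products hold a new five-membered ring of N5, N3, N7, C1 and C2, joined in spiro fashion to the old ring at C1. They differ in the carbon bonded to N5: C1 in `C[N:5]1[N:3]=[N:7][CH2:2][C:1]12CCCC2` and C2 in `CN1CC2(CCCC2)N=N1`.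

What would one expect from these structures? The forecaster reasoned that the two alkyl groups on C1 would raise the alkene's filled orbital and place its larger coefficient on C2. It expected the azide's empty orbital to have its larger coefficient on N7. The forecaster argued that the filled alkene orbital with the empty azide orbital would be the governing interaction, so that N7 should pair with C2 and leave N5 to close onto C1. The methyl on N5 would then stand beside C1, and the forecaster judged that this drawback would weigh less than the orbital pairing. The forecaster expected that the substituted carbon at substituted nitrogen path would have the lower barrier.

The level is ωB97M-V/def2-TZVP//B3LYP-D3(BJ)/def2-SVP in the gas phase, the energies are given in electronic energy and a barrier is counted from the separated molecules, unless something else is named. The blind forecast that the substituted carbon at substituted nitrogen path would have the lower barrier does not hold: the barrier in electronic energy above the separated molecules at ωB97M-V/def2-TZVP//B3LYP-D3(BJ)/def2-SVP in the gas phase on the substituted carbon at substituted nitrogen path, 21.5 kcal/mol, and that on the substituted carbon at terminal nitrogen path, 21.5 kcal/mol, are about the same.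

How do the two saddle points look? At both transition states the reacting atoms form a ring of five atoms. For the bonding, the bond orders are of Wiberg's kind, in the IAO basis, at B3LYP-D3(BJ)/def2-SVP.

Take the substituted carbon at substituted nitrogen path. In its optimised structure, N7-C2 at the transition state of the substituted carbon at substituted nitrogen path, 2.06 Å, is shorter than N5-C1, 2.23 Å. Read as bonding, N5-C1 stands at 31% of its change in bond order at the transition state of the substituted carbon at substituted nitrogen path, and N7-C2 stands at 41% of its change in bond order.

The substituted carbon at terminal nitrogen path comes next. There, N5-C2 at the transition state of the substituted carbon at terminal nitrogen path, 2.14 Å, is shorter than N7-C1, 2.20 Å. As for progress, N5-C2 stands at 34% of its change in bond order at the transition state of the substituted carbon at terminal nitrogen path, and N7-C1 stands at 34% of its change in bond order.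

What do the two paths come to, set side by side? With both saddle points in view, the barrier in electronic energy above the separated molecules at ωB97M-V/def2-TZVP//B3LYP-D3(BJ)/def2-SVP in the gas phase of the substituted carbon at terminal nitrogen path and that of the substituted carbon at substituted nitrogen path lie 0.0 kcal/mol apart, which counts as about the same. The substituted carbon at substituted nitrogen path and the substituted carbon at terminal nitrogen path lie too close to name a winner.

Where does each transition state stand along its path? The transition state is early in both paths.

And the products? Going on to the two spiro rings, the reaction energy in electronic energy between the separate, relaxed molecules of the two sides at ωB97M-V/def2-TZVP//B3LYP-D3(BJ)/def2-SVP in the gas phase on the substituted carbon at substituted nitrogen path, -31.0 kcal/mol, is higher than that on the substituted carbon at terminal nitrogen path, -32.8 kcal/mol.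

A second look at the climb comes from the level used for the geometries, where the barrier in electronic energy above the separated molecules at B3LYP-D3(BJ)/def2-SVP in the gas phase on the substituted carbon at substituted nitrogen path, 15.0 kcal/mol, and that on the substituted carbon at terminal nitrogen path, 15.2 kcal/mol, are about the same.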